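`C[C:5]#[N+:4][CH-:2][C:8](Oc1ccccc1)=[C:1](C)[CH3:7]>>C/[CH:5]=[N:4]/[CH:2]=[C:8](/Oc1ccccc1)[C:1](C)=[CH2:7]`

`C[C:5]#[N+:4][CH-:2][C:8](CC#N)=[C:1](C)[CH3:7]>>C/[CH:5]=[N:4]/[CH:2]=[C:8](/CC#N)[C:1](C)=[CH2:7]`

As drawn, from left to right, either reaction is a [1,6] shift of hydrogen from a methyl group, cis to the dipole on the far carbon of the vinyl group, to the nitrile carbon of a C-vinyl nitrile ylide, giving a 2-azatriene.

Both reactions share one framework and one change of bonds. In the phenoxy member and in the cyanomethyl member alike, the reactant is a nitrile ylide in which C5 bears a methyl group and is triple-bonded to N4, the atom with the formal positive charge. N4 is joined to C2, a carbon with one hydrogen and the formal negative charge. C2 is bonded to C8, and C8 is double-bonded to C1, which bears two methyl groups. One of these methyl carbons is C7, and H7 is one of its hydrogens. The atoms C7, C1, C8, C2, N4 and C5 make up an unbranched chain, and H7 passes from one end of it to the other. The H7-C5 bond forms and the H7-C7 bond breaks. As drawn, C7-C1 rises to a double bond, C1-C8 drops to a single bond and C8-C2 rises to a double bond. The one group that is changed stands on C8: in the phenoxy member an oxygen links C8 to a benzene ring, and in the cyanomethyl member a methylene carbon links C8 to a cyano group. C8 lies inside the chain: it neither gives up H7 nor takes it, and it is bonded to both C1 and C2. Each product is an azatriene in which C5 bears the former H7 and a methyl group and is double-bonded to N4, and C7 is a terminal methylene carbon.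

Each structure is optimised at B3LYP-D3(BJ)/def2-SVP, and the harmonic frequencies are computed on it at the same level; two barriers that lie 1.0 kcal/mol or less apart count as too close to call; the two barriers have the same kind of zero: the reactant at its lowest located minimum; all barriers here come from one level, B3LYP-D3(BJ)/def2-SVP, in the gas phase; a free energy here means 298.15 K and an ideal gas at 1 atm for every molecule.

The phenoxy member comes to a barrier of 13.4 kcal/mol in electronic energy, the cyanomethyl member to one of 13.1 kcal/mol; with 0.3 kcal/mol between the two, the barriers are too close to call.

In free energy, the phenoxy member has a barrier of 13.4 kcal/mol and the cyanomethyl member one of 12.2 kcal/mol, a gap of 1.2 kcal/mol with the cyanomethyl member as the lower.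

With the change of the kind of energy the phenoxy member's barrier moves by 0.0 kcal/mol and the cyanomethyl member's by -0.9 kcal/mol: the gap (the cyanomethyl member's barrier less the phenoxy member's) goes from -0.3 kcal/mol to -1.2 kcal/mol and so moves by 0.9 kcal/mol.

Over 162 counted pairs, made of 148 reactions of this class, the sizes of the moves have these medians: 0.7 kcal/mol for a barrier, 0.4 kcal/mol for a gap; for eight of ten gaps the move is 0.8 kcal/mol or less; where the gap is called in electronic energy, in 55 pairs, the order holds in free energy in 45, turns in none and is too close to call in 10; this pair is one of those counted.

When a further pair of the class is taken up, take the gap in electronic energy as the estimate of the gap in free energy, usually to within 0.8 kcal/mol; a barrier by itself moves by 0.7 kcal/mol in the median, more than a gap (0.4 kcal/mol) but less than twice as far; the 0.8 kcal/mol comes from the spread of the gaps' moves and says nothing of the error of the harmonic treatment.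

For this pair the gap's move is 0.9 kcal/mol: beyond the 0.8 kcal/mol that covers eight cases of ten; and an order that cannot be called in electronic energy is called in free energy: the lower barrier is the cyanomethyl member's.

How often such an estimate holds was counted on some computed cases of the class; for further cases it may hold less often.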